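`C[N:1](C[C:4](C)=[O:2])[CH2:7][OH:8]`

Let us take this case one structure at a time, and you read along with me. Begin with C7-H7, a bond that breaks in the opening step. Where does it sit? Here is the molecule with its labels, `C[N:1](C[C:4](=[O:2])[CH3:5])[CH2:7][OH:8]`, and here it is plainly, `CC(=O)CN(C)CO`. C7 is the methylene carbon between the nitrogen N1 and the hydroxyl oxygen O8, and O8 carries H8. N1 also bears a methyl group and a second arm. On that arm, one methylene group away from the nitrogen, you find a ketone: the carbonyl carbon C4, its oxygen O2 and the methyl carbon C5. So one arm holds a carbon with a hydrogen and a hydroxyl group, and the other arm holds a carbonyl group. What changes between the two arms? In step 1 C4-H7 and O2-H8 form and C7-H7 and O8-H8 break.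

What molecule does that give? It gives `[CH3:5][CH:4]([OH:2])C[N:1](C)[CH:7]=[O:8]`. Read it off the drawing. C4 now carries the former H7, and O2 carries the former H8. The ketone has become a secondary alcohol. C4-O2 drops to a single bond. C7-O8 rises to a double bond, and with the nitrogen beside it this carbonyl group belongs to a formamide.

Now the saddle point. Six of the seven atoms whose bonds change form a ring there: C7, H7, C4, O2, H8 and O8. The seventh is N1, and its bond to C7 lies outside the ring. How long are the four bonds to the two hydrogens? The optimised structure has 1.46 Å for C7-H7 and 1.10 Å for O8-H8 and 1.38 Å for C4-H7 and 1.36 Å for O2-H8 at the saddle point of step 1. And how much bond does each of them hold? A word on the measure: the bond orders are of Wiberg's kind, in the IAO basis and the charges are IAO charges, at B3LYP-D3(BJ)/def2-SVP on the data set's geometries. For the two breaking bonds the calculation finds a bond order of 0.41 for C7-H7 at the saddle point of step 1 and a bond order of 0.55 for O8-H8. The two forming bonds show a bond order of 0.48 for C4-H7 and a bond order of 0.31 for O2-H8. In the two carbon-oxygen bonds of the ring you meet a bond order of 1.37 for C4-O2 and a bond order of 1.25 for C7-O8, and outside the ring a bond order of 1.09 for N1-C7.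

How high does this saddle point stand? A barrier counts from the molecule before its step, optimised on its own, and stands, like every energy here, at B3LYP-D3/TZVP in the gas phase; all are electronic energies, without zero-point or thermal corrections. The energies are the RGD1 data set's own, at B3LYP-D3/TZVP; the set tied each saddle point to its reaction by a trained classifier and reports no path followed from any of them at a DFT level; bond orders and charges are ours, at B3LYP-D3(BJ)/def2-SVP on its geometries. The data set lists steps 1 and 2 in the opposite direction: there the side told here as the reactant is listed as the product, and the barrier told here is counted from the data set's own energies of the saddle point and of that side. With that said, the computed result is a barrier of 43.7 kcal/mol for step 1. Beside it stands a reaction energy of -16.1 kcal/mol for step 1.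

Our convention, and no finding, settles which of several like atoms carries a label into the next step; apart from that an atom keeps its label through the whole chain.

Now the second step, and you look at the formamide alcohol with its labels: `C[N:1](C[CH:4]([OH:2])[CH3:5])[CH:7]=[O:8]`. O2 is the alcohol oxygen on C4. C5 is the methyl carbon next to C4, and H5 is a hydrogen on it. C7 and O8 make up the carbonyl group of the formamide. What changes this time? In step 2 O8-H5 and C7-O2 form and C5-H5 and C4-O2 break. The product is `C=CCN(C)C(O)O`, with labels `C[N:1](C[CH:4]=[CH2:5])[CH:7]([OH:8])[OH:2]`. Read this one off too. The hydroxyl group of O2 now sits on C7, and O8 carries the former H5. C7 therefore bears two hydroxyl groups beside the nitrogen. C7-O8 drops to a single bond. C4-C5 rises to a double bond, and what hangs on the nitrogen is now an allyl group.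

What does the saddle point look like? The reacting atoms form a ring of six atoms there: C5, H5, O8, C7, O2 and C4. How do the four changing distances stand? You find 1.27 Å for C5-H5 and 1.99 Å for C4-O2 and 1.41 Å for O8-H5 and 1.63 Å for C7-O2 at the saddle point of step 2. The breaking pair shows a bond order of 0.55 for C5-H5 and a bond order of 0.39 for C4-O2. The forming pair shows a bond order of 0.30 for O8-H5 and a bond order of 0.66 for C7-O2. The two bonds that change in order alone carry a bond order of 1.30 for C7-O8 and a bond order of 1.31 for C4-C5. And the energy? In the calculation this comes out as a barrier of 83.1 kcal/mol for step 2. With it comes a reaction energy of 26.4 kcal/mol for step 2. For the other direction you have a reverse barrier of 56.7 kcal/mol for step 2.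

From the first structure to the last, by the labels: C4-H7, O2-H8, O8-H5 and C7-O2 are there at the end and were not at the start; C7-H7, O8-H8, C5-H5 and C4-O2 were there at the start and are not at the end.

Now lay the two steps end to end: what does the energy profile of this road look like as a whole? Each step is an entry of its own in the data set; we have joined them: one entry's product is the next entry's reactant, and its energies in the two entries agree within 0.05 kcal/mol. Whether a molecule would take this road, the numbers do not say. Begin with the middle structure, for which you have the product of step 1 lying 16.1 kcal/mol below the starting molecule. Two saddle points stand on either side of that molecule: from the product of step 1 it is 59.8 kcal/mol back over step 1's saddle point and 83.1 kcal/mol on over step 2's: the way back is the lower one. On the top of this road: no point of this chain lies higher than the saddle point of step 2, 67.0 kcal/mol above the starting molecule. On the two steps set against each other: step 2 has the largest barrier, 83.1 kcal/mol, which is also the largest rise to any later saddle point: judged by electronic energy, it is the slowest step of this chain. On the diol that closes the chain: this chain ends 10.3 kcal/mol above the starting molecule. And the bookkeeping, spelled out for you: the saddle point of step 2 lies 67.0 kcal/mol above the starting molecule: the product of step 1 lies 16.1 kcal/mol below the starting molecule, and step 2's barrier of 83.1 kcal/mol comes on top of that.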